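How high is the barrier when an amino group reaches an alkyne held by gold on the same benzene ring? The drawing sets out the case: `[Au+:3]<-1(<-[P:4](C)(C(C)(C)C)C(C)(C)C)<-[C:5](c2c([C@H]3[C@H](C3)c3cc(OC)c(c(OC)c3)[O:6]C)ccc(c2[NH2:1])OC)#[C:7]1C>>[Au:3](<-[P:4](C(C)(C)C)(C)C(C)(C)C)[C:5]1c2c(c(ccc2[C@H]2[C@@H](c3cc(OC)c([O:6]C)c(OC)c3)C2)OC)[NH2+:1][C:7]=1C`

OrbMol v2 (a neural network potential) provided energies and geometries. The ligands of Au3 at the start include di-tert-butylmethylphosphine, and the same metal holds the alkyne side-on through C5 and C7. The system is a cation with one charge, taken without a counterion. C5 is bonded to the benzene ring, and C7 carries a methyl group. The ring carbon on one side of the alkyne bears N1, an amino nitrogen with H1 on it, and the ring carbon on the other side bears a cyclopropane ring. The next carbon of that cyclopropane carries a trimethoxyphenyl ring, with O6 in its middle methoxy group. A further methoxy group sits beside N1 on the benzene ring. The step is the attack of an ortho heteroatom on an aryl alkyne bound to gold. As the drawing has it, C7-N1 forms, and Au3-C7 breaks. The final drawing holds a new five-membered ring made of N1, C7, C5 and two benzene carbons, with Au3 on C5 and a positive charge on N1, which still carries H1. The cyclopropane ring stays intact across the drawing, and the trimethoxyphenyl ring stays on it.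

The drawing leaves several questions open. How far has N1 come toward C7 at the top, and has gold left C7 by then? Does Au3 settle on C5, and does the C5-C7 link stretch? Does the angle at C5 open, and does the phosphine stay in line with C5? What becomes of the gap between H1 and O6?

C7-N1 is 2.29 Å at the top and 1.51 Å at the finish. At the top Au3-C7 comes to 2.72 Å; it is 2.28 Å at the outset and 3.05 Å at the finish. Au3-C5 is 2.28 Å at the outset, 2.11 Å at the top and 2.06 Å at the finish. C5-C7 passes from 1.23 Å through 1.26 Å at the top to 1.34 Å. At the top the angle Au3-C5-C7 comes to 105°; it is 75° at the outset and 126° at the finish. The angle P4-Au3-C5 is 172° at the top and 177° at the finish. At the top the contact H1···O6 measures 3.0 Å; it is 5.1 Å at the outset and 2.0 Å at the finish.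

With the shape at the three points in hand, the energies remain. OrbMol v2 approximates ωB97M-V/def2-TZVPD, and a small network taught at this level on like steps corrected the electronic energies. The electronic energies hold no zero-point energy. Counting starts at the starting minimum, with gas-phase electronic energy. The step takes a climb of 12.0 kcal/mol to the saddle point. A single initial conformer lies behind the barrier. Counted from the start, the final form is 12.9 kcal/mol lower.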